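What is the barrier of this step in two kinds of calculation, and what allowance does a next step of its class need? Start with the groups drawn at the reacting atoms of `Cl[C:9]1=[CH:6]C[CH:1]=[CH:4]1.C1CC[C:8](=[S:3])CC1>>Cl[C:9]1=[CH:4][C@H:1]2C[C@@H:6]1[C:8]1(CCCCC1)[S:3]2`. In the five-membered ring of `Cl[C:9]1=[CH:6]C[CH:1]=[CH:4]1`, C9 carries the chlorine and stands next to C6, while C6 and C1 each bear one hydrogen and are linked by a methylene group. The step drawn here, read from left to right, is a hetero-Diels-Alder reaction of a diene with a thiocarbonyl compound. The diene runs from C6 through C9 and C4 to C1, with its double bonds at C6-C9 and C4-C1. In `[S:3]=[C:8]1CCCCC1`, C8 belongs to a cyclohexane ring, carries no hydrogen and is doubly bonded to S3. The new bond C6-C8 joins one diene end to that carbon, and the new bond C1-S3 joins the other diene end to sulfur. C6-C9, C4-C1 and C8-S3 each drop to a single bond, and C9-C4 rises to a double bond. The product holds a new six-membered ring with sulfur in it, bridged by the methylene group, and C8 is now a spiro carbon.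

Geometries from B3LYP-D3(BJ)/def2-SVP; on them electronic energies in the gas phase, barriers from the separated molecules. -12.5 kcal/mol: by so much this step's barrier moves from B3LYP/def2-SVP, 14.6 kcal/mol, to B3LYP-D3(BJ)/def2-SVP, 2.1 kcal/mol. In its class 148 steps are computed alike, median move -12.4 kcal/mol; the middle eight tenths reach from -14.7 kcal/mol to -9.6 kcal/mol: this step lies inside that span. What carries over to a next step computed alike is the barrier at B3LYP/def2-SVP plus the class's median, with an allowance of 2.8 kcal/mol, as an estimate of the barrier at B3LYP-D3(BJ)/def2-SVP: for eight of ten or more of the counted steps the allowance was enough. This step's own barriers, 14.6 kcal/mol at B3LYP/def2-SVP and 2.1 kcal/mol at B3LYP-D3(BJ)/def2-SVP, differ by 12.5 kcal/mol; with the median added the sum reads 2.2 kcal/mol and misses by 0.1 kcal/mol: within the allowance. The 148 steps counted include this step.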